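In `Fc1ccccc1[C:1]#[N+:3][S-:5].CS[C:9]#[C:6]C>>CS[c:9]1[c:1](-c2ccccc2F)[n:3][s:5][c:6]1C` two bonds have to be made, C1-C9 and S5-C6, and the drawing shows none broken outright. On the left, C1 carries the fluorinated phenyl ring and is triply bonded to N3, which bears a formal positive charge. N3 is also bonded to S5, which bears a formal negative charge. In the alkyne, C9 carries the methylsulfanyl group, C6 carries the methyl group, and a triple bond joins the two. C1 bonds to C9 and S5 bonds to C6, so a five-membered ring closes through C1, N3, S5, C6 and C9. In the product, C1-N3 and C9-C6 are bonds of that ring. As drawn, from left to right, this step is a 1,3-dipolar cycloaddition of a nitrile sulfide to an alkyne.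

How high does the saddle point of this step lie above the separated molecules, and how far does that number differ from one level to another? The saddle point and the minima on both sides were optimised at B3LYP-D3(BJ)/def2-SVP; M06-2X/def2-TZVP and ωB97X-D/def2-SVP enter as single points on those geometries. The level is B3LYP-D3(BJ)/def2-SVP in the gas phase and the energies are given in electronic energy, unless something else is named; a barrier is counted from the separated molecules. What does each single-point level do to the barrier? Set against B3LYP-D3(BJ)/def2-SVP, M06-2X/def2-TZVP//B3LYP-D3(BJ)/def2-SVP raises the barrier, counted from the separated molecules, by 6.0 kcal/mol, both in electronic energy in the gas phase. Turning to the remaining level, set against B3LYP-D3(BJ)/def2-SVP, ωB97X-D/def2-SVP//B3LYP-D3(BJ)/def2-SVP raises the barrier, counted from the separated molecules, by 4.3 kcal/mol, both in electronic energy in the gas phase. As for the height of the saddle point itself, with the saddle point and the minima on both sides kept as optimised at B3LYP-D3(BJ)/def2-SVP, the barrier in electronic energy above the separated molecules in the gas phase comes to 7.5 kcal/mol at B3LYP-D3(BJ)/def2-SVP, 13.6 kcal/mol at M06-2X/def2-TZVP and 11.8 kcal/mol at ωB97X-D/def2-SVP.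

The other end of the path is the product `CS[c:9]1[c:1](-c2ccccc2F)[n:3][s:5][c:6]1C`, with the fluorinated phenyl ring on C1, the methylsulfanyl group on C9 and the methyl group on C6. How far does the energy of this ring lie from that of the two starting molecules? The calculation finds a reaction energy in electronic energy between the separate, relaxed molecules of the two sides at B3LYP-D3(BJ)/def2-SVP in the gas phase that comes to -77.7 kcal/mol. Next stands a reaction energy in electronic energy between the separate, relaxed molecules of the two sides at M06-2X/def2-TZVP//B3LYP-D3(BJ)/def2-SVP in the gas phase that comes to -76.9 kcal/mol. The third entry is a reaction energy in electronic energy between the separate, relaxed molecules of the two sides at ωB97X-D/def2-SVP//B3LYP-D3(BJ)/def2-SVP in the gas phase that comes to -83.8 kcal/mol.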